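`C[C:8](C)=[C:9]=O.c1csc([C:1]#[CH:5])c1`

Two methyl groups sit on C8 of the ketene, next to the carbonyl carbon C9, and a thiophene ring sits on C1 of the alkyne, whose other end, C5, carries one hydrogen: `C[C:8](C)=[C:9]=O.c1csc([C:1]#[CH:5])c1>>C[C:8]1(C)[C:9](=O)[C:1](c2cccs2)=[CH:5]1`. The step drawn here, read from left to right, is a [2+2] cycloaddition of a ketene with an alkyne to a cyclobutenone. On the left stand two separate molecules. The ketene is a chain of three atoms, C8, C9 and oxygen, joined by two double bonds, with nothing else on C9. The alkyne is a terminal one: C1 and C5 share a triple bond, and the thiophene ring is attached to C1 through the ring carbon next to sulfur. On the right stands one molecule, `C[C:8]1(C)[CH:5]=[C:1](c2cccs2)[C:9]1=O`, with a four-membered ring made of C8, C9, C1 and C5. Two bonds form. The new bond C8-C5 joins the carbon with the two methyl groups to the hydrogen-bearing end of the alkyne, and the new bond C9-C1 joins the carbonyl carbon to the carbon with the thiophene ring. No atom leaves either partner, and no bond breaks. C8-C9 drops to a single bond. C1-C5, triple in the alkyne, is the double bond of the ring in the product. Both levels are run on one set of geometries, from B3LYP-D3(BJ)/def2-SVP; reaction energies are differences between the separate, relaxed molecules of the two sides; the comparison is of electronic energies in the gas phase. This step's reaction energy reads -47.6 kcal/mol at B3LYP-D3(BJ)/def2-SVP and -40.2 kcal/mol at B3LYP-D3(BJ)/def2-TZVP: the reaction energy shifts by +7.4 kcal/mol. Among the 76 steps counted for this class, shifts run from +5.9 kcal/mol to +8.0 kcal/mol in eight cases of ten, with a median of +7.1 kcal/mol; this step is among those counted and lies inside that span. On a further step of the class, the reaction energy at B3LYP-D3(BJ)/def2-TZVP is estimated as the one at B3LYP-D3(BJ)/def2-SVP plus 7.1 kcal/mol; 1.2 kcal/mol is the margin, as far as that span reaches from the median; such a margin covers the move from one level to the other and says nothing of the error left at the second. Applied to this step, the rule turns -47.6 kcal/mol into -40.5 kcal/mol (plus 7.1 kcal/mol); the value computed at B3LYP-D3(BJ)/def2-TZVP is -40.2 kcal/mol, 0.3 kcal/mol away, inside the margin.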